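`C[CH:4]=[C:5]=O.CC[CH:8]=[O:1]>>CC[C@@H:8]1[C@H:4](C)[C:5](=O)[O:1]1`

`O=[C:5]=[CH:4]F.CC[CH:8]=[O:1]>>CC[C@@H:8]1[C@H:4](F)[C:5](=O)[O:1]1`

The two reactions drawn here belong to one class: read from left to right, each is a [2+2] cycloaddition of a ketene with a carbonyl compound to a beta-lactone.

The one change between the two structures is the group on C4: the methyl member has a methyl group there, the fluoro member a fluorine atom. That group sits directly on a reacting atom. The ketene is methylketene in the methyl member and fluoroketene in the fluoro member; in both, C4 is joined by a double bond to C5, and C5 carries a terminal oxygen. The partner is propanal in both, with its aldehyde carbon C8 double-bonded to O1 and bearing an ethyl group. Two bonds form in both reactions: C4-C8 forms between the ketene's end carbon and the aldehyde carbon, and C5-O1 forms between the central ketene carbon and the aldehyde oxygen. C4-C5 drops to a single bond and C8-O1 drops to a single bond; no atom leaves either molecule. Each product is a beta-lactone, a four-membered ring of three carbons and one oxygen. In it, C5 is the carbonyl carbon, C8 bears the ethyl group, and C4 bears the methyl group or the fluorine atom.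

Both members' barriers are counted from the separated molecules; one set of geometries, from B3LYP-D3(BJ)/def2-SVP, serves both kinds of energy, and the harmonic frequencies come from there too; gaps of 1.0 kcal/mol or less are left uncalled; all barriers here come from one level, B3LYP-D3(BJ)/def2-SVP, in the gas phase; for the free energies every molecule counts as an ideal gas at 1 atm and 298.15 K; from two separated molecules a barrier in free energy also counts the free motion that is lost when the two move as one at the saddle point, which the electronic energy leaves out.

The methyl member's barrier stands at 20.3 kcal/mol and the fluoro member's at 14.1 kcal/mol in electronic energy; the gap is 6.2 kcal/mol, and the lower barrier is the fluoro member's.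

The barriers in free energy are 34.3 kcal/mol for the methyl member and 28.4 kcal/mol for the fluoro member: the fluoro member has the lower barrier, by 5.9 kcal/mol.

Between electronic energy and free energy the two barriers move by +14.0 kcal/mol (the methyl member) and +14.3 kcal/mol (the fluoro member); taken as the fluoro member's barrier less the methyl member's, the gap is -6.2 kcal/mol in electronic energy and -5.9 kcal/mol in free energy, a move of 0.3 kcal/mol.

With 461 pairs of 357 reactions of this class counted, by size, the median move is 14.1 kcal/mol for a barrier and 0.3 kcal/mol for a gap, and eight gaps of ten move by 0.8 kcal/mol or less; where the gap is called in electronic energy, in 338 pairs, the order holds in free energy in 325, turns in none and is too close to call in 13; this pair is one of those counted.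

Turning to a further pair of the class, the gap in electronic energy stands for the gap in free energy, give or take 0.8 kcal/mol in eight cases of ten; against a gap's 0.3 kcal/mol, a barrier's own median move is 14.1 kcal/mol: twice as much or more; these numbers are on the change of the kind of energy alone, not on how true the harmonic treatment is.

For this pair the gap's move is 0.3 kcal/mol: within the 0.8 kcal/mol that covers eight cases of ten; and the order stands: the lower barrier is the fluoro member's in electronic energy and in free energy.

How often such an estimate holds was counted on some computed cases of the class; for further cases it may hold less often.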